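A: Start with the ring in `C[n:4]1[n:8][n:3][c:1](-c2ccc(Br)cc2)[n:7]1`: five atoms, four of them nitrogen and one carbon. A methyl group sits on N4, and a bromophenyl group sits on C1.

B: And N7?

A: N7 stands between those two substituted atoms and carries nothing itself. The whole step as drawn is `C[n:4]1[n:8][n:3][c:1](-c2ccc(Br)cc2)[n:7]1>>C[N-:4][N+:7]#[C:1]c1ccc(Br)cc1.[N:8]#[N:3]`.

B: What kind of step is that?

A: As drawn, from left to right, this step is a loss of dinitrogen from a 2,5-disubstituted tetrazole to a nitrile imine.

B: Which bonds have to go?

A: Two bonds break, C1-N3 and N4-N8. In the drawn products, C1-N7 and N8-N3 are triple bonds.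

B: What would a forecaster make of that from the structures alone?

A: The forecaster reasoned that both breaking bonds had to lengthen together before the dinitrogen triple bond paid anything back. It reasoned that the ring's stabilisation would be sacrificed on the way. The bromophenyl group should lower the barrier a little by conjugating with the forming triple bond, and the methyl group should help only weakly.

B: And the products?

A: The forecaster expected them to lie above the reactant on the electronic surface. It thought the strong dinitrogen triple bond would be offset by a high-energy dipole and the lost ring stabilisation. The aryl conjugation should keep the climb from being steeper.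

B: Now the calculation.

A: What follows is electronic energy at ωB97M-V/def2-TZVP on geometries from B3LYP-D3(BJ)/def2-SVP in the gas phase wherever nothing else is named, with each barrier counted from the reactant at its lowest located minimum. The saddle point then stands at a barrier in electronic energy above the reactant at its lowest located minimum at ωB97M-V/def2-TZVP//B3LYP-D3(BJ)/def2-SVP in the gas phase that comes to 52.3 kcal/mol. As for the climb, the blind forecast of 40.0 kcal/mol for the barrier in electronic energy above the reactant at its lowest located minimum at ωB97M-V/def2-TZVP//B3LYP-D3(BJ)/def2-SVP in the gas phase lies 12.3 kcal/mol under the calculated value.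

B: What about the reactant end of the path as a starting point?

A: Counted from there, the calculation has a barrier in electronic energy above the minimum at the reactant end of the path at ωB97M-V/def2-TZVP//B3LYP-D3(BJ)/def2-SVP in the gas phase that comes to 52.3 kcal/mol.

B: And on the same geometries with other functionals?

A: On the geometries optimised at B3LYP-D3(BJ)/def2-SVP, the saddle point's and those of the minima on both sides, the barrier in electronic energy above the reactant at its lowest located minimum in the gas phase comes to 44.4 kcal/mol at B3LYP-D3(BJ)/def2-SVP, 53.2 kcal/mol at M06-2X/6-31G(d), 50.8 kcal/mol at PBE0-D3(BJ)/def2-TZVP, 56.0 kcal/mol at ωB97X-D/def2-SVP and 52.3 kcal/mol at ωB97M-V/def2-TZVP.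

B: What does each shift come to?

A: Set against B3LYP-D3(BJ)/def2-SVP, M06-2X/6-31G(d)//B3LYP-D3(BJ)/def2-SVP raises the barrier, counted from the reactant at its lowest located minimum, by 8.8 kcal/mol, both in electronic energy in the gas phase. Then, set against B3LYP-D3(BJ)/def2-SVP, PBE0-D3(BJ)/def2-TZVP//B3LYP-D3(BJ)/def2-SVP raises the barrier, counted from the reactant at its lowest located minimum, by 6.4 kcal/mol, both in electronic energy in the gas phase. And then, set against B3LYP-D3(BJ)/def2-SVP, ωB97X-D/def2-SVP//B3LYP-D3(BJ)/def2-SVP raises the barrier, counted from the reactant at its lowest located minimum, by 11.6 kcal/mol, both in electronic energy in the gas phase.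

B: Where does the step lead?

A: The path ends with a reaction energy in electronic energy between the minima at the two ends of the path at ωB97M-V/def2-TZVP//B3LYP-D3(BJ)/def2-SVP in the gas phase that comes to 27.4 kcal/mol. The same path yields a reaction energy in electronic energy between the minima at the two ends of the path at B3LYP-D3(BJ)/def2-SVP in the gas phase that comes to 25.6 kcal/mol. The separate molecules show a reaction energy in electronic energy between the separate, relaxed molecules of the two sides at ωB97M-V/def2-TZVP//B3LYP-D3(BJ)/def2-SVP in the gas phase that comes to 28.9 kcal/mol. The blind forecast of 18.0 kcal/mol for the reaction energy in electronic energy between the separate, relaxed molecules of the two sides at ωB97M-V/def2-TZVP//B3LYP-D3(BJ)/def2-SVP in the gas phase lies 10.9 kcal/mol under the calculated value.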